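`Br[C:1]([CH:5]=[CH2:8])=[CH2:9].COc1ccccc1[CH:3]=[O:2]`

How high is the barrier of this step, and how far does the number differ from one level of theory to the next?

Look at the ring of reacting atoms: at the saddle point it has six atoms, C9, C1, C5, C8, O2 and C3, and the shape is exo, for the step drawn as `Br[C:1]([CH:5]=[CH2:8])=[CH2:9].COc1ccccc1[CH:3]=[O:2]>>COc1ccccc1[C@@H:3]1[CH2:9][C:1](Br)=[CH:5][CH2:8][O:2]1`. The step drawn here, read from left to right, is a hetero-Diels-Alder reaction of a diene with a heterodienophile.

Read the partners atom by atom. In `[CH2:8]=[CH:5][C:1](=[CH2:9])Br`, C1 carries the bromine and stands between C9 and C5, and C9 and C8 are the two methylene ends. In `COc1ccccc1[CH:3]=[O:2]`, C3 is the aldehyde carbon, doubly bonded to O2 and attached to a benzene ring that carries a methoxy group. The drawn product `COc1ccccc1[C@@H:3]1[CH2:9][C:1](Br)=[CH:5][CH2:8][O:2]1` has C9 bonded to C3 and C8 bonded to O2, and those are the two new bonds. C3-O2 drops to a single bond. C9-C1 drops to a single bond, and so does C5-C8. C1-C5 rises to a double bond, and the bromine stays on C1.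

The saddle point and the minima on both sides were optimised at B3LYP-D3(BJ)/def2-SVP, and every other level here is a single point on those geometries. What does each of those levels do to the barrier? And how high is the barrier at each one?

Unless something else is named, barriers are counted from the separated molecules and given in electronic energy, in the gas phase, at B3LYP-D3(BJ)/def2-SVP. Take the other levels one functional after another, beginning with the shifts. For the first of them, with B3LYP-D3(BJ)/def2-SVP as the reference, B3LYP/6-31G(d)//B3LYP-D3(BJ)/def2-SVP gives a barrier, counted from the separated molecules, that is 7.8 kcal/mol higher, in electronic energy in the gas phase. Next, with B3LYP-D3(BJ)/def2-SVP as the reference, ωB97M-V/def2-TZVP//B3LYP-D3(BJ)/def2-SVP gives a barrier, counted from the separated molecules, that is 5.3 kcal/mol higher, in electronic energy in the gas phase. For the third, with B3LYP-D3(BJ)/def2-SVP as the reference, ωB97X-D/def2-TZVP//B3LYP-D3(BJ)/def2-SVP gives a barrier, counted from the separated molecules, that is 6.8 kcal/mol higher, in electronic energy in the gas phase.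

Now the barriers themselves, in the same order. The optimisation level itself yields a barrier that comes to 19.9 kcal/mol in electronic energy above the separated molecules at B3LYP-D3(BJ)/def2-SVP in the gas phase. The first single point gives a barrier that comes to 27.7 kcal/mol in electronic energy above the separated molecules at B3LYP/6-31G(d)//B3LYP-D3(BJ)/def2-SVP in the gas phase. The second one has a barrier that comes to 25.2 kcal/mol in electronic energy above the separated molecules at ωB97M-V/def2-TZVP//B3LYP-D3(BJ)/def2-SVP in the gas phase. The third one arrives at a barrier that comes to 26.7 kcal/mol in electronic energy above the separated molecules at ωB97X-D/def2-TZVP//B3LYP-D3(BJ)/def2-SVP in the gas phase.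

Now the reaction energies, with the levels taken in that order once more. The optimisation level yields a reaction energy of -25.0 kcal/mol in electronic energy between the separate, relaxed molecules of the two sides at B3LYP-D3(BJ)/def2-SVP in the gas phase. Beside it stands a reaction energy of -18.4 kcal/mol in electronic energy between the separate, relaxed molecules of the two sides at B3LYP/6-31G(d)//B3LYP-D3(BJ)/def2-SVP in the gas phase. The remaining two single points give a reaction energy of -26.8 kcal/mol in electronic energy between the separate, relaxed molecules of the two sides at ωB97M-V/def2-TZVP//B3LYP-D3(BJ)/def2-SVP in the gas phase and a reaction energy of -25.2 kcal/mol in electronic energy between the separate, relaxed molecules of the two sides at ωB97X-D/def2-TZVP//B3LYP-D3(BJ)/def2-SVP in the gas phase.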